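Which bonds have to be made and broken in `FC(F)(F)[C:6]#[N+:4][O-:2].C[C:7](C(F)(F)F)=[O:8]>>C[C@:7]1(C(F)(F)F)[O:2][N:4]=[C:6](C(F)(F)F)[O:8]1`? Two bonds form, C6-O8 and O2-C7. As drawn, from left to right, this step is a 1,3-dipolar cycloaddition of a nitrile oxide to a carbonyl group. What does each partner bring? The nitrile oxide `[O-:2][N+:4]#[C:6]C(F)(F)F` has C6 triply bonded to N4, with a trifluoromethyl group on C6, a formal plus charge on N4 and a formal minus charge on O2. The ketone `C[C:7](=[O:8])C(F)(F)F` has C7 doubly bonded to O8, and C7 carries a methyl group and a trifluoromethyl group. Now look at the ends: O2 and C6 are the two ends of the nitrile oxide, and C7 and O8 are the two ends of the carbonyl group, so you pair O2 with C7 and C6 with O8. What gives way in exchange? C6-N4 drops to a double bond, and O8-C7 drops to a single bond. And the product `C[C@:7]1(C(F)(F)F)[O:2][N:4]=[C:6](C(F)(F)F)[O:8]1`? It holds a new five-membered ring, in which C7 now bears O2 and O8 beside its methyl and trifluoromethyl groups and is a stereocentre, drawn with one configuration, while the formal charges on N4 and O2 are gone. The geometries come from B3LYP-D3(BJ)/def2-SVP; the barriers, electronic energies in the gas phase, count from the separated molecules. This step's barrier is 15.7 kcal/mol at B3LYP/def2-SVP and 10.2 kcal/mol at B3LYP-D3(BJ)/def2-SVP: it moves by -5.5 kcal/mol. Eight of ten of the 69 steps of its class computed alike show a move between -6.5 kcal/mol and -4.8 kcal/mol, with a median of -5.5 kcal/mol: this step lies inside that span. For a next step of this class computed alike, add the class's median to its barrier at B3LYP/def2-SVP and allow 1.0 kcal/mol either way for the barrier at B3LYP-D3(BJ)/def2-SVP: eight of ten or more of the counted steps lay inside. With nothing added this step's barriers at B3LYP/def2-SVP and at B3LYP-D3(BJ)/def2-SVP lie 5.5 kcal/mol apart; once the median is added the distance is 0.0 kcal/mol (the sum: 10.2 kcal/mol): within the allowance. The 69 steps counted include this step.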